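I begin with the bonds, and I read them off the reaction as drawn: `COC[C@@H:1]1[C:9](=O)[CH:5]=[C:2]1c1ccccc1>>COC/[CH:1]=[C:2](\c1ccccc1)[CH:5]=[C:9]=O`. C9-C1 breaks. That is the one bond that goes. C9-C5 rises to a double bond. C2-C1 rises to a double bond. C5-C2 drops to a single bond. No bond forms between atoms that start apart.

Now I check that against the atoms. I take one thing at a time. The reactant has a ring of four atoms. Going round it, I meet C1, C9, C5 and C2. C9 carries the carbonyl oxygen. C5 and C2 share the ring double bond. C5 has one hydrogen. C2 carries the phenyl group. C1 carries one hydrogen and the methoxymethyl group, and it is the one stereocentre drawn. On the right the ring is gone. The carbon chain runs C1, C2, C5, C9 in that order. C9 now has two double bonds, one to its oxygen and one to C5. C1 still has its hydrogen and its methoxymethyl group. C2 still has the phenyl group. The stereocentre at C1 is gone.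

As drawn, from left to right, this step is an electrocyclic ring opening of a cyclobutenone to a vinylketene.

So much for the drawing. What stays open? How high is the barrier? Where does the transition state lie? In how many stages do the bonds change? What happens to the length of C9-C1 along the way?

I need two conventions now. For the energies, what follows is electronic energy at B3LYP-D3(BJ)/def2-SVP in the gas phase wherever nothing else is named, with each barrier counted from the minimum at the reactant end of the path. For the bonds, the bond orders are of Wiberg's kind, in the IAO basis.

I take the breaking bond as my thread. I watch C9-C1 along the path: 3% into the stretch of the path in which the bonds change, the electronic energy at B3LYP-D3(BJ)/def2-SVP in the gas phase stands at 12.0 kcal/mol above the minimum at the reactant end of the path; C9-C1 is 1.66 Å long (bond order 0.86).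

Next I want the position of the saddle point. Where is it? The transition state lies at 57% of the stretch of the path in which the bonds change. Judged by how far the bond changes have come, the transition state is central.

Now the breaking bond on its own. Where does C9-C1 reach the middle of its change? C9-C1 reaches half of its change at 53% of the stretch of the path in which the bonds change.

That is one bond. I still owe the answer on the stages. What about all four bonds on my list? Along the path the bonds change in one stage.

Now the height, which I have held back. The climb comes out as a 26.2 kcal/mol barrier in electronic energy above the minimum at the reactant end of the path at B3LYP-D3(BJ)/def2-SVP in the gas phase. Beside it stands a 28.5 kcal/mol barrier in electronic energy above the minimum at the reactant end of the path at ωB97M-V/def2-TZVP//B3LYP-D3(BJ)/def2-SVP in the gas phase.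

Next I go back to the molecule and to C9-C1: 57% into the stretch of the path in which the bonds change, the electronic energy at B3LYP-D3(BJ)/def2-SVP in the gas phase stands at 26.2 kcal/mol above the minimum at the reactant end of the path; C9-C1 is 2.11 Å long (bond order 0.43). The point at 57% of that stretch is not the path's end: its energy stands 23.0 kcal/mol above the minimum at the product end of the path. The calculation gives a reaction energy of 3.2 kcal/mol in electronic energy between the minima at the two ends of the path at B3LYP-D3(BJ)/def2-SVP in the gas phase.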